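Exam question: for the step below, what barrier does each level of theory give when the saddle point and the minima on both sides come from one optimisation, and how far does each barrier stand from the value at the level of that optimisation?

In `CC/[CH:7]=[N+:8](/C)[O-:6].O=[N+]([O-])[C:9]1=[CH:2]CCC1>>CC[C@@H:7]1[N:8](C)[O:6][C@H:2]2CCC[C@@:9]12[N+](=O)[O-]`, C7 carries an ethyl group and a hydrogen, and its neighbour N8 carries a methyl group and a formal positive charge. O6, bound to N8, carries a formal negative charge. In the other molecule, C9 and C2 are the two carbons of the double bond in a five-membered ring: C9 bears the nitro group and C2 bears a hydrogen. C7 must bond to C9 and O6 to C2, so a new ring closes across the two molecules. Two bonds form, C7-C9 and O6-C2. C7-N8 drops to a single bond, and C9-C2 drops to a single bond.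

As drawn, from left to right, this step is a 1,3-dipolar cycloaddition of a nitrone to an alkene. The ring that holds the reacting double bond sits under the dipole's middle atom, and the group on that ring's reacting carbon points away from that atom. At the saddle point the reacting atoms form a ring of five atoms.

The saddle point and the minima on both sides were optimised at B3LYP-D3(BJ)/def2-SVP, and every other level is a single point on those structures. How high is the barrier at the geometry's own level, and how high at each of the others? What reaction energy does each level give? How far does each barrier stand from the value at the geometry's own level?

The level is B3LYP-D3(BJ)/def2-SVP in the gas phase, the energies are given in electronic energy and a barrier is counted from the separated molecules, unless something else is named. The geometry's own level gives a barrier that comes to 6.3 kcal/mol in electronic energy above the separated molecules at B3LYP-D3(BJ)/def2-SVP in the gas phase. The first single point yields a barrier that comes to 6.6 kcal/mol in electronic energy above the separated molecules at B3LYP-D3(BJ)/6-31G(d)//B3LYP-D3(BJ)/def2-SVP in the gas phase. With the second single point, the calculation arrives at a barrier that comes to 7.3 kcal/mol in electronic energy above the separated molecules at M06-2X/6-31G(d)//B3LYP-D3(BJ)/def2-SVP in the gas phase. The third single point comes out with a barrier that comes to 10.0 kcal/mol in electronic energy above the separated molecules at M06-2X/6-311+G(d,p)//B3LYP-D3(BJ)/def2-SVP in the gas phase. The fourth single point brings a barrier that comes to 14.9 kcal/mol in electronic energy above the separated molecules at ωB97X-D/def2-TZVP//B3LYP-D3(BJ)/def2-SVP in the gas phase.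

Now the reaction energies, in the same order of levels. The geometry's own level assigns the step a -32.2 kcal/mol reaction energy in electronic energy between the separate, relaxed molecules of the two sides at B3LYP-D3(BJ)/def2-SVP in the gas phase. The first single point yields a -32.3 kcal/mol reaction energy in electronic energy between the separate, relaxed molecules of the two sides at B3LYP-D3(BJ)/6-31G(d)//B3LYP-D3(BJ)/def2-SVP in the gas phase. Next stands a -42.1 kcal/mol reaction energy in electronic energy between the separate, relaxed molecules of the two sides at M06-2X/6-31G(d)//B3LYP-D3(BJ)/def2-SVP in the gas phase. The third single point comes out with a -36.9 kcal/mol reaction energy in electronic energy between the separate, relaxed molecules of the two sides at M06-2X/6-311+G(d,p)//B3LYP-D3(BJ)/def2-SVP in the gas phase. The fourth brings a -30.7 kcal/mol reaction energy in electronic energy between the separate, relaxed molecules of the two sides at ωB97X-D/def2-TZVP//B3LYP-D3(BJ)/def2-SVP in the gas phase.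

That leaves the second half of the exam question, the shift of each barrier against the geometry's own level. For the first single point, from B3LYP-D3(BJ)/def2-SVP to B3LYP-D3(BJ)/6-31G(d)//B3LYP-D3(BJ)/def2-SVP the barrier, counted from the separated molecules, moves by 0.3 kcal/mol: the two values count as about the same; both barriers are in electronic energy in the gas phase. For the second, from B3LYP-D3(BJ)/def2-SVP to M06-2X/6-31G(d)//B3LYP-D3(BJ)/def2-SVP the barrier, counted from the separated molecules, moves by 1.0 kcal/mol: the two values count as about the same; both barriers are in electronic energy in the gas phase. For the third, from B3LYP-D3(BJ)/def2-SVP to M06-2X/6-311+G(d,p)//B3LYP-D3(BJ)/def2-SVP the barrier, counted from the separated molecules, rises by 3.7 kcal/mol; both barriers are in electronic energy in the gas phase. For the fourth, from B3LYP-D3(BJ)/def2-SVP to ωB97X-D/def2-TZVP//B3LYP-D3(BJ)/def2-SVP the barrier, counted from the separated molecules, rises by 8.6 kcal/mol; both barriers are in electronic energy in the gas phase.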